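Let us begin with the two molecules on the board, the diene `c1ccc([C:4]2=[CH:3]C[CH:5]=[CH:6]2)cc1` and the alkyne `N#C[C:9]#[CH:1]`. In the five-membered ring of the diene we find a phenyl group on C4, and C4 is double-bonded to C3. C6 joins C4 to C5, C5 and C6 share the other double bond, and a methylene carbon links C3 to C5. So C3 and C5 are the two termini of the diene, with the phenyl group next to C3 and two bonds away from C5. The alkyne has two unlike ends: C9 carries the cyano group and C1 carries a hydrogen.

Each terminus of the diene has to bond to one end of the alkyne, and we can pair them in two ways. On the meta path, C5-C1 forms and C3-C9 forms, giving `N#C[C:9]1=[CH:1][C@H:5]2[CH:6]=[C:4](c3ccccc3)[C@@H:3]1C2`. On the para path, C5-C9 forms and C3-C1 forms, giving `N#C[C:9]1=[CH:1][C@H:3]2C[C@@H:5]1[CH:6]=[C:4]2c1ccccc1`. On both paths C6-C4 rises to a double bond, C5-C6 drops to a single bond, C4-C3 drops to a single bond and C9-C1 drops from a triple to a double bond. In either product the new six-membered ring holds C3, C4, C6, C5 and the two alkyne carbons, and the methylene carbon bridges C3 and C5. Going round the meta ring, C3 alone stands between C4 and C9. Going round the para ring, C3 and C1 stand between them.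

The forecaster reasoned that the phenyl group would raise the electron density most at the adjacent terminus, C3. It expected C1 to be the more electrophilic end of the alkyne. The forecaster thought that C3 should pair with C1 and C5 with C9. The forecaster expected that the para path would have the lower barrier. It reasoned that the phenyl group would be a weak donor, so the two transition states should lie close together.

The setting, unless another is named: electronic energy, ωB97M-V/def2-TZVP//B3LYP-D3(BJ)/def2-SVP, the gas phase, with a barrier measured from the separated molecules. The blind forecast that the para path would have the lower barrier does not hold: the barrier in electronic energy above the separated molecules at ωB97M-V/def2-TZVP//B3LYP-D3(BJ)/def2-SVP in the gas phase on the meta path, 14.3 kcal/mol, is lower than that on the para path, 15.5 kcal/mol. As for the size of the gap, the blind forecast of 1.0 kcal/mol for the gap by which the para path would lie below the other, both barriers taken in electronic energy above the separated molecules at ωB97M-V/def2-TZVP//B3LYP-D3(BJ)/def2-SVP in the gas phase, came out 2.2 kcal/mol too large.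

Now we walk each path to its saddle point, where the reacting atoms form a ring of six atoms. By bond order is meant the Wiberg bond order in the IAO basis, by charge the IAO charge, at B3LYP-D3(BJ)/def2-SVP. Along the meta path we look at the two new bonds, and C5-C1 at the meta transition state, 2.13 Å, is shorter than C3-C9, 2.41 Å. The para path brings the same question, and here C3-C1 at the para transition state, 1.99 Å, is shorter than C5-C9, 2.78 Å. Read as progress, at the para transition state, C3-C1 is further along than C5-C9. For the place of the saddle points along the paths, the transition state is early in both paths.

Next we turn to the two alkyne carbons. The meta transition state carries -0.15 e on C1 at the meta transition state and -0.10 e on C9. The para transition state carries -0.14 e on C1 at the para transition state and -0.11 e on C9. At the diene termini, the two paths are about the same in the charge on C5 and the charge on C3, all at the transition state.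

Now we put the two barriers next to each other: the barrier in electronic energy above the separated molecules at ωB97M-V/def2-TZVP//B3LYP-D3(BJ)/def2-SVP in the gas phase of the meta path lies 1.2 kcal/mol below that of the para path. At ωB97M-V/def2-TZVP, the meta path is favoured over the para path, of the paths computed. Only some of the levels tried name this same path. We look at the products too, and the reaction energy in electronic energy between the separate, relaxed molecules of the two sides at ωB97M-V/def2-TZVP//B3LYP-D3(BJ)/def2-SVP in the gas phase on the para path, -41.7 kcal/mol, and that on the meta path, -42.1 kcal/mol, are about the same. Last, at the level of the geometries, the barrier in electronic energy above the separated molecules at B3LYP-D3(BJ)/def2-SVP in the gas phase on the meta path, 8.9 kcal/mol, is higher than that on the para path, 7.7 kcal/mol.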